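`[C-:3]#[O+:8].CN(O)C(=O)[CH:1]=[CH2:7]`

Let us start with the bonds on the board. Two new bonds have to be made, C1-C3 and C7-C3, and both of them end on C3, the carbon atom of `[C-:3]#[O+:8]`. In that small molecule C3 is bonded to O8 alone, and the drawing puts a negative formal charge on C3 and a positive one on O8. C3-O8, drawn as a triple bond, drops to a double bond in the product. The partner is `[CH2:7]=[CH:1]C(=O)N(C)O`. There C1 bears the amide carbonyl group, whose nitrogen carries a methyl group and a hydroxyl group, and C7 is the methylene end. C1-C7 drops to a single bond. The product `CN(O)C(=O)[CH:1]1[CH2:7][C:3]1=[O:8]` carries a three-membered ring of C1, C3 and C7, with O8 as the ketone oxygen on C3.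

We locate the saddle point and the minima on both sides at B3LYP-D3(BJ)/def2-SVP, in the gas phase. At the saddle point, three of the four labelled atoms form a ring, and a bond that changes lies outside it. Every other level on our board is a single point on those geometries. So we have two questions. How high is this saddle point above the separated partners? And how far does that number differ from one level to the next?

The level is B3LYP-D3(BJ)/def2-SVP in the gas phase and the energies are given in electronic energy, unless something else is named; a barrier is counted from the separated molecules. For the geometry's own level, the calculation gives a barrier of 50.6 kcal/mol in electronic energy above the separated molecules at B3LYP-D3(BJ)/def2-SVP in the gas phase. Next on the board stands a barrier of 54.2 kcal/mol in electronic energy above the separated molecules at B3LYP/def2-SVP//B3LYP-D3(BJ)/def2-SVP in the gas phase. The third entry brings another functional and another basis set, and with it we write down a barrier of 59.5 kcal/mol in electronic energy above the separated molecules at M06-2X/def2-TZVP//B3LYP-D3(BJ)/def2-SVP in the gas phase. The fourth entry is a barrier of 60.4 kcal/mol in electronic energy above the separated molecules at ωB97M-V/def2-TZVP//B3LYP-D3(BJ)/def2-SVP in the gas phase.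

Now we take the shifts on those geometries, in the same order. In electronic energy in the gas phase, the change from B3LYP-D3(BJ)/def2-SVP to B3LYP/def2-SVP//B3LYP-D3(BJ)/def2-SVP raises the barrier, counted from the separated molecules, by 3.6 kcal/mol. For the third entry, in electronic energy in the gas phase, the change from B3LYP-D3(BJ)/def2-SVP to M06-2X/def2-TZVP//B3LYP-D3(BJ)/def2-SVP raises the barrier, counted from the separated molecules, by 8.9 kcal/mol. And for the fourth, in electronic energy in the gas phase, the change from B3LYP-D3(BJ)/def2-SVP to ωB97M-V/def2-TZVP//B3LYP-D3(BJ)/def2-SVP raises the barrier, counted from the separated molecules, by 9.8 kcal/mol.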